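The forecaster could see the two drawn structures, the list of bonds that change, and the level and medium of the calculation; no energy, no length and no bond order was available to it. The reactant `O[O:8][CH:7](O)[CH:5]=[O:2]` carries an aldehyde group, C5 doubly bonded to O2, next to a carbon, C7, that bears both a hydroxyl group and a hydroperoxy group attached through O8. In the product `O[O:8][CH:5]1[O:2][CH:7]1O` a ring of three atoms is made up of C5, O2 and C7, and the hydroperoxy group now stands on C5. Read off the drawings, C5-O8 forms, C7-O2 forms and C7-O8 breaks, while C5-O2 drops to a single bond. The hydroperoxy group thus moves from one carbon to its neighbour as the carbonyl oxygen closes onto the carbon that the group leaves.

The forecaster pictured a tight arrangement with O8 bridging C5 and C7 while O2 bends toward C7. It reasoned that the carbonyl double bond would be spent without enough in return from the new three-membered ring. The hydroxyl group on C7 was thought to help as C7-O8 loosens, and the hydroperoxy group was thought to be a reasonable migrating group. In the forecaster's view none of this would make up for the cost, so the barrier should be that of a one-step oxygen shift in a closed-shell molecule. The forecaster reasoned that such a costly step should have a late transition state. For the bridging oxygen it expected two partial bonds of nearly equal length, with C5-O8 expected to be the slightly shorter of the two.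

The geometry of the saddle point comes next. There the reacting atoms form a ring of four atoms, and the calculation gives C5-O8 at 1.63 Å and C7-O2 at 2.22 Å and C7-O8 at 2.18 Å at the transition state. For reference, the calculation gives C7-O8 measuring 1.40 Å at the reactant end of the path, and at the other end C5-O8 measuring 1.40 Å at the product end of the path. The vibration that carries the molecule across the saddle point has a single imaginary frequency of 393i cm-1, and C5-O8 makes up 66% of the stretching of the three forming and breaking bonds in the imaginary mode.

How far has each bond come at this point? Here charges are IAO charges and bond orders are Wiberg bond orders in the IAO basis, at B3LYP-D3(BJ)/def2-SVP. By that count C7-O8 has made 80% of its change in bond order at the transition state, and C5-O8 has made 60% of its change in bond order. For the ring closure, C7-O2 has made 21% of its change in bond order. As for the whole set, on average the three forming and breaking bonds stand at 54% of their change in bond order. The carbonyl oxygen is worth a look as well: the calculation finds O2 with a charge of -0.35 e at the reactant end of the path and then O2 with a charge of -0.55 e at the transition state.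

The energy is the remaining question. For it, what follows is electronic energy at ωB97M-V/def2-TZVP on geometries from B3LYP-D3(BJ)/def2-SVP in the gas phase wherever nothing else is named, with each barrier counted from the minimum at the reactant end of the path. The calculation gives a barrier of 59.6 kcal/mol in electronic energy above the minimum at the reactant end of the path at ωB97M-V/def2-TZVP//B3LYP-D3(BJ)/def2-SVP in the gas phase.

The guesses can now be taken one by one. On the height of the climb, the blind forecast of 42.0 kcal/mol for the barrier in electronic energy above the minimum at the reactant end of the path at ωB97M-V/def2-TZVP//B3LYP-D3(BJ)/def2-SVP in the gas phase came out 17.6 kcal/mol too low. On the new bond to the migrating oxygen, the blind forecast of 1.90 Å for C5-O8 at the transition state came out 0.27 Å too long. On the bond that this oxygen gives up, the forecast of 1.98 Å for C7-O8 came out 0.20 Å too short. On the place of the saddle point along the path, the blind forecast that the transition state would be late does not hold: this is a central transition state.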